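`C[C:1](=[O:9])[N-:5][N+:2]#[C:6]c1cccc(C#N)c1`

Which bonds change between the labelled atoms of this step, and what barrier does the calculation give it? A methyl group sits on C1 and a benzene ring sits on C6, with a cyano group meta to C6 on that ring, in the reaction `C[C:1](=[O:9])[N-:5][N+:2]#[C:6]c1cccc(C#N)c1>>C[c:1]1[o:9][c:6](-c2cccc(C#N)c2)[n:2][n:5]1`. As drawn, from left to right, this step is a ring closure of an N-acyl nitrile imine to a 1,3,4-oxadiazole. The reactant is a neutral molecule that carries two formal charges: a negative charge on N5 and a positive charge on N2. C1 bears the methyl group, a double bond to O9 and a single bond to N5. N5 links C1 to N2, and N2 is joined to C6 by a triple bond, so O9, C1, N5, N2 and C6 run in that order along one open chain. The cyano group holds a carbon-nitrogen triple bond of its own, which stands apart from the reacting atoms and is drawn the same on both sides of the arrow. One bond forms: C6-O9, which joins the two ends of that chain. No bond breaks, and three bonds change order as drawn. C1-O9 drops to a single bond. N5-C1 rises to a double bond. C6-N2, a triple bond in the reactant, drops to a double bond. The product is a five-membered ring of one oxygen, two nitrogens and two carbons, and it carries no formal charge. In it, O9 bridges C1 and C6, C1 bears the methyl group and C6 bears the benzene ring. The geometries come from B3LYP-D3(BJ)/def2-SVP; the barriers, electronic energies in the gas phase, count from the reactant at its lowest located minimum. At B3LYP-D3(BJ)/def2-SVP this step's barrier is 5.7 kcal/mol, at B3LYP-D3(BJ)/def2-TZVP 5.5 kcal/mol: a move by -0.2 kcal/mol. Among the 97 steps of its class computed alike the median move is -0.2 kcal/mol; between -0.9 kcal/mol and -0.1 kcal/mol lie eight of ten: this step lies inside that span. The class's median move, -0.2 kcal/mol, is small: what counts on a next step of this class computed alike is the allowance: the barrier at B3LYP-D3(BJ)/def2-SVP with the median added came within 0.7 kcal/mol of the barrier at B3LYP-D3(BJ)/def2-TZVP in eight of ten or more of these steps. On this step itself 5.7 kcal/mol with the median added gives 5.5 kcal/mol, 0.0 kcal/mol from the 5.5 kcal/mol at B3LYP-D3(BJ)/def2-TZVP: within that allowance; with nothing added the two barriers lie 0.2 kcal/mol apart; this step is itself among the 97 steps counted.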